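`N#Cc1cccc([C@@H:2]2[CH:5]=[CH:8][O:7]2)c1`

What changes in the opening of this four-membered ring when the group on C2 is 3-cyanophenyl in place of trimethylsilyl?

Good question, so let us begin with the drawings. You are comparing `N#Cc1cccc([C@@H:2]2[CH:5]=[CH:8][O:7]2)c1`, with the 3-cyanophenyl group, and `C[Si](C)(C)[C@H:2]1[CH:5]=[CH:8][O:7]1`, with the trimethylsilyl group. Both drawn molecules hold a four-membered ring with one oxygen. The ring atoms are C2, C5, C8 and O7, and C5 and C8 share the double bond. The varied group sits directly on C2, an atom of the bond that breaks. Written with labels, the step of the 3-cyanophenyl member is `N#Cc1cccc([C@@H:2]2[CH:5]=[CH:8][O:7]2)c1>>N#Cc1cccc(/[CH:2]=[CH:5]/[CH:8]=[O:7])c1`. In both members O7-C2 breaks, O7-C8 rises to a double bond, C5-C2 rises to a double bond and C8-C5 drops to a single bond.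

From the structures one would expect O7-C2 to be polarized as it breaks, with oxygen keeping the electron density and C2 taking on some positive character. The forecaster reasoned that an aryl ring on C2 could offer its pi system to that charge and to the forming double bond. The meta cyano group was thought to weaken this donation by induction alone. The forecaster reasoned that the trimethylsilyl group would have no pi system to offer. It expected the conjugated aryl product to pull the transition state down. The forecaster concluded that the 3-cyanophenyl member would have the lower barrier, and it guessed a size for the gap.

What follows is electronic energy at ωB97M-V/def2-TZVP on geometries from B3LYP-D3(BJ)/def2-SVP in the gas phase wherever nothing else is named, with each barrier counted from the reactant at its lowest located minimum. As to the ranking of the two members, the blind forecast that the 3-cyanophenyl member would have the lower barrier holds: the barrier in electronic energy above the reactant at its lowest located minimum at ωB97M-V/def2-TZVP//B3LYP-D3(BJ)/def2-SVP in the gas phase for the 3-cyanophenyl member, 22.1 kcal/mol, is lower than that for the trimethylsilyl member, 28.3 kcal/mol. The blind forecast of 2.5 kcal/mol for the gap by which the 3-cyanophenyl member would lie below the other, both barriers taken in electronic energy above the reactant at its lowest located minimum at ωB97M-V/def2-TZVP//B3LYP-D3(BJ)/def2-SVP in the gas phase, came out 3.7 kcal/mol too small. In answer to your question, the barrier in electronic energy above the reactant at its lowest located minimum at ωB97M-V/def2-TZVP//B3LYP-D3(BJ)/def2-SVP in the gas phase of the 3-cyanophenyl member lies 6.2 kcal/mol below that of the trimethylsilyl member.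

Now look at each transition state in turn. The charges are IAO charges and the bond orders are of Wiberg's kind, in the IAO basis, at B3LYP-D3(BJ)/def2-SVP. Start at the carbon that bears the group: the charge on C2 at the transition state of the trimethylsilyl member, -0.18 e, is more negative than that at the transition state of the 3-cyanophenyl member, 0.07 e. At the other end of the breaking bond, the charge on O7 at the transition state of the trimethylsilyl member, -0.43 e, and that at the transition state of the 3-cyanophenyl member, -0.42 e, are about the same. Along the path, the transition state is central in both members. Next, consider where the step ends: the reaction energy in electronic energy between the separate, relaxed molecules of the two sides at ωB97M-V/def2-TZVP//B3LYP-D3(BJ)/def2-SVP in the gas phase for the trimethylsilyl member, -27.5 kcal/mol, and that for the 3-cyanophenyl member, -27.6 kcal/mol, are about the same. Finally, take the two barriers at the level that supplied the geometries: the barrier in electronic energy above the reactant at its lowest located minimum at B3LYP-D3(BJ)/def2-SVP in the gas phase for the trimethylsilyl member, 25.4 kcal/mol, is higher than that for the 3-cyanophenyl member, 18.0 kcal/mol.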